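The bonds that have to be made and broken are named by the atom labels of the reaction `CN(C)C(=O)c1cc[c:5](-[c:6]2[n:3][o:8][c:1](=O)[o:7]2)cn1>>CN(C)C(=O)c1cc[c:5]([N:3]=[C:6]=[O:7])cn1.O=[C:1]=[O:8]`. The step drawn here, read from left to right, is a loss of carbon dioxide from a dioxazolone to an isocyanate (the Lossen type). On the left stands one molecule: a pyridine ring with a dimethylamide group on the carbon next to the ring nitrogen and a dioxazolone on C5, the ring carbon para to that amide-bearing carbon. The dioxazolone is a five-membered ring made of C6, N3, O8, C1 and O7, and it is attached to the pyridine through C5-C6. C1 is its carbonyl carbon, with an unlabelled oxygen outside the ring. On the right stand two molecules. One is the isocyanate, a pyridine whose C5 now carries the chain of N3, C6 and O7, with N3 as the attached atom. The other is carbon dioxide, made of C1, O8 and the unlabelled carbonyl oxygen. One bond is new: C5-N3 forms. Three are gone: C5-C6, N3-O8 and C1-O7 break. C5 is bonded to C6 on the left of the arrow and to N3 on the right. The two ring cuts, at N3-O8 and C1-O7, divide the dioxazolone into the fragment of N3, C6 and O7 and the fragment of C1 and O8. In the drawing, C6-O7 rises to a double bond, and O8-C1 rises to a double bond too. On the product side, C6 and C1 each have two double bonds. The class is one in which one molecule becomes two; each reaction energy is the difference between the separate, relaxed molecules of the two sides: what the product side has, less what the reactant side has; the level is B3LYP-D3(BJ)/def2-SVP in the gas phase, for geometries and harmonic frequencies too. In electronic energy the reaction energy is -42.4 kcal/mol, with zero-point energy -45.0 kcal/mol: this step's correction comes to -2.6 kcal/mol. Every vibration keeps some energy even at absolute zero, its zero-point energy; where one molecule splits, some of its vibrations turn into translation and rotation of the two parts, which takes from the product side's zero-point energy. Leaving the class aside and counting all 8,144 computed steps in which one molecule becomes two, none larger than 24 non-hydrogen atoms, around a median of -3.8 kcal/mol, four in five of the corrections lie from -5.0 kcal/mol to -2.4 kcal/mol; for any such step of a class not counted here: take 3.8 kcal/mol off its electronic reaction energy; margin 1.4 kcal/mol. In this one class 256 steps are counted: median correction -2.6 kcal/mol, four fifths of them between -2.8 kcal/mol and -2.5 kcal/mol; this step lies inside that range. To estimate the reaction energy with zero-point energy of a further step of this class, take 2.6 kcal/mol off its electronic reaction energy and allow 0.2 kcal/mol, that range's farthest reach from its median; both margins are on the correction between the two kinds of energy, neither on the level's own error. For this step the coarser estimate is -46.2 kcal/mol, the computed value -45.0 kcal/mol: 1.2 kcal/mol away, inside the coarser rule's margin of 1.4 kcal/mol. The class's rule on this step: -42.4 kcal/mol less 2.6 kcal/mol gives -45.0 kcal/mol, which is the computed value to the tenth; on this step the class's rule is the closer of the two.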